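`[CH:4]#[N+:3][O-:8].C/[CH:7]=[N:1]/c1ccccc1`

Hydrogen is the one substituent on C4 of the nitrile oxide `[CH:4]#[N+:3][O-:8]`, whereas in the imine `C/[CH:7]=[N:1]/c1ccccc1` C7 carries a methyl group and a hydrogen, and N1 carries a phenyl group. The reaction as drawn is `[CH:4]#[N+:3][O-:8].C/[CH:7]=[N:1]/c1ccccc1>>C[C@@H:7]1[O:8][N:3]=[CH:4][N:1]1c1ccccc1`. The step drawn here, read from left to right, is a 1,3-dipolar cycloaddition of a nitrile oxide to an imine. The nitrile oxide is a linear chain of the three heavy atoms C4, N3 and O8, with a triple bond between C4 and N3 and a single bond between N3 and O8. N3 bears the formal positive charge and O8 the formal negative charge. The imine is a neutral molecule whose reacting unit is the double bond N1-C7, and the methyl group on C7 and the phenyl group on N1 stand on opposite sides of that double bond as drawn. Each end of the chain meets one end of this double bond, and the pairing joins carbon to nitrogen and oxygen to carbon. Two bonds form in this step: C4-N1 and O8-C7. C4-N3 drops to a double bond, and N1-C7 drops to a single bond. The product contains a new five-membered ring made up of O8, N3, C4, N1 and C7, and it carries no formal charge. Within that ring, C4 bears its hydrogen and is joined to N1, N1 bears the phenyl group, and C7 bears the methyl group, a hydrogen and the new link to O8. C7 is now a stereocentre, and the product is drawn as one enantiomer. Geometries from B3LYP-D3(BJ)/def2-SVP; on them electronic energies in the gas phase, barriers from the separated molecules. This step's barrier reads 8.0 kcal/mol at B3LYP-D3(BJ)/def2-SVP and 11.6 kcal/mol at ωB97M-V/def2-TZVP, a move by +3.6 kcal/mol. For that change the class's median is +4.3 kcal/mol over 57 steps computed alike; eight of ten lie between +3.4 kcal/mol and +5.4 kcal/mol; this step lies inside that span. A next step of this class computed alike: its barrier at B3LYP-D3(BJ)/def2-SVP plus the class's median, give or take 1.1 kcal/mol, is what to expect at ωB97M-V/def2-TZVP: it held in eight of ten or more of these steps. For this step too the sum came within the allowance: 12.3 kcal/mol, 0.7 kcal/mol from its barrier at ωB97M-V/def2-TZVP; with nothing added the two barriers lie 3.6 kcal/mol apart; this step is itself among the 57 steps counted.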